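`C/[N:4]=[C:1](\C)[O:7][c:6]1ccccc1-c1ccoc1`

C6-N4 forms and C6-O7 breaks in this step: `C/[N:4]=[C:1](\C)[O:7][c:6]1ccccc1-c1ccoc1>>C[N:4]([C:1](C)=[O:7])[c:6]1ccccc1-c1ccoc1`. The step drawn here, read from left to right, is a Chapman rearrangement.

The starting material is an aryl imidate. Its carbon C1 carries a methyl group, a double bond to N4 and a single bond to O7. N4 carries a methyl group of its own and has no bond to the benzene ring. O7 links C1 to C6, a carbon of that six-membered ring. The ring carbon next to C6 carries a furan, a five-membered ring with one oxygen in it, attached through a carbon that has no bond to the ring oxygen. The furan, the other benzene carbons and both methyl groups are drawn the same on both sides of the arrow. Reactant and product are isomers: one molecule goes in, one comes out, and no atom is gained or lost.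

Four bonds change, all among the four atoms C1, N4, O7 and C6. C6-O7 breaks, which takes the aryl group off O7. C6-N4 is the new bond, and it joins the same ring carbon to N4. O7-C1 rises to a double bond, and C1-N4 drops to a single bond.

The product is a tertiary amide. O7 is now a carbonyl oxygen bonded to C1 alone, and N4 bears three single bonds, to C1, to its methyl group and to the aryl ring.

Counted from the reactant at its lowest located minimum; in this class one molecule passes through the saddle point; all at B3LYP-D3(BJ)/def2-SVP in the gas phase, the geometries and harmonic frequencies too. Added here is the change in zero-point energy, the energy that a molecule's vibrations keep even at absolute zero. The barrier goes from 40.0 kcal/mol in electronic energy to 38.4 kcal/mol with zero-point energy: by -1.6 kcal/mol. In the 127 reactions counted for this class the median correction is -1.7 kcal/mol, four in five from -1.9 kcal/mol to -1.4 kcal/mol. Taking 1.7 kcal/mol off the electronic barrier of each of these reactions gave the one with zero-point energy to within 0.3 kcal/mol in at least four cases in five: the margin to keep. Here: 38.3 kcal/mol with the median correction, 38.4 kcal/mol by the calculation: 0.1 kcal/mol apart, inside the margin.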